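`C[C:6]1(C)[O:9][CH:4]=[C:1]1c1cccc(C(F)(F)F)c1>>C[C:6](C)=[C:1](c1cccc(C(F)(F)F)c1)[CH:4]=[O:9]`

`CCC(=O)[C:1]1=[CH:4][O:9][C:6]1(C)C>>CCC(=O)[C:1]([CH:4]=[O:9])=[C:6](C)C`

Taken from left to right as drawn, the one reaction is a four-electron ring opening of a 2H-oxete and so is the other.

The same core is at work in the 3-(trifluoromethyl)phenyl member and in the propanoyl member. The left-hand side of each reaction holds a four-membered ring of three carbons and one oxygen. Its atoms run C1, C4, O9, C6 and back to C1, with a double bond between C1 and C4, one hydrogen on C4 and two methyl groups on C6. The right-hand side of each reaction is open-chained. O9-C6 is lost, and with it the ring. C4-C1 drops to a single bond. O9-C4 rises to a double bond, which turns C4 and its hydrogen into a formyl group on C1. C1-C6 rises to a double bond, and that bond ends in the carbon bearing the two methyl groups.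

The one group that is changed stands on C1. In the 3-(trifluoromethyl)phenyl member, C1 is bonded to a carbon of a benzene ring, and the trifluoromethyl group stands meta to that point of attachment. In the propanoyl member, C1 is bonded to the carbonyl carbon of the propanoyl group, and that carbonyl carbon carries an ethyl chain. C1 is itself an atom whose bonds change, so on each side of each reaction the group sits directly on such an atom.

The reaction energies compared come from the single level B3LYP-D3(BJ)/def2-SVP, for the gas phase; either member's reaction energy is a difference between the reactant and the product, each at its lowest located minimum: right-hand side less left-hand side; a difference of 1.0 kcal/mol or less is too close to call; above that, the lower reaction energy is the more negative or less positive one; the same structures, optimised at B3LYP-D3(BJ)/def2-SVP, are used for both kinds of energy, and the harmonic frequencies come from that level; the conditions behind a free energy are an ideal gas at 1 atm for each molecule, and 298.15 K.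

In electronic energy, -18.7 kcal/mol is computed as the reaction energy of the 3-(trifluoromethyl)phenyl member, -16.0 kcal/mol as that of the propanoyl member; the 3-(trifluoromethyl)phenyl member's reaction energy is the lower of the two, by 2.7 kcal/mol.

For the reaction energy in free energy the calculation returns -20.2 kcal/mol for the 3-(trifluoromethyl)phenyl member and -17.7 kcal/mol for the propanoyl member; the difference comes to 2.5 kcal/mol, and the lower value belongs to the 3-(trifluoromethyl)phenyl member.

The difference, the propanoyl member's reaction energy less the 3-(trifluoromethyl)phenyl member's, is itself a reaction energy: that of a formal exchange, the propanoyl member's reaction run forwards and the 3-(trifluoromethyl)phenyl member's run backwards.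

Between electronic energy and free energy the shifts in reaction energy are -1.5 kcal/mol for the 3-(trifluoromethyl)phenyl member, -1.7 kcal/mol for the propanoyl member; the difference between the two changes by 0.2 kcal/mol, from +2.7 kcal/mol to +2.5 kcal/mol.

Within the class (368 counted pairs from 264 reactions), 0.4 kcal/mol is the median size of a difference's change, 1.4 kcal/mol that of a reaction energy's shift; in eight pairs out of ten the change is 0.7 kcal/mol or less; a lower member is named in electronic energy in 303 pairs; in free energy that member stays lower in 290, gives way in none, and the call is too close in 13; this pair was itself counted.

Looking ahead to the next pair of this class, estimate the difference in free energy by the one in electronic energy; eight times out of ten the two lie within 0.7 kcal/mol; the ranking is kept in 290 of 303 ranked pairs; for a single reaction energy the median shift is 1.4 kcal/mol, two times the difference's 0.4 kcal/mol or more; agreement between the two settings is counted; the accuracy of the harmonic treatment is a separate matter.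

Carried over unchanged, this pair's difference would be off by 0.2 kcal/mol, within the 0.7 kcal/mol allowed; and the 3-(trifluoromethyl)phenyl member keeps the lower reaction energy from electronic energy to free energy.

How often such an estimate holds was counted on some computed cases of the class; for further cases it may hold less often.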